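How do I read the step `COC[C@@H:9]([CH:4]=[CH2:6])[N+:8](C)(C)[O-:1]>>COC/[CH:9]=[CH:4]/[CH2:6][O:1][N:8](C)C`, and what barrier belongs to it?

Start with the bonds that have to be made and broken: C6-O1 forms and C9-N8 breaks. The step drawn here, read from left to right, is a [2,3]-Meisenheimer rearrangement of an allylic amine oxide.

The reactant, `[CH2:6]=[CH:4][C@H:9](COC)[N+:8](C)(C)[O-:1]`, is an amine oxide. N8 carries a formal positive charge and bears two methyl groups, O1 and C9. O1 carries the formal negative charge and is bonded to N8 alone. C9 is a stereocentre: it bears a hydrogen, a methoxymethyl group, N8 and C4. C4 carries a hydrogen and is double-bonded to C6, the methylene end of a vinyl group. Across the allyl chain, C6-C4 drops to a single bond and C4-C9 rises to a double bond.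

In the product, `COC/[CH:9]=[CH:4]/[CH2:6][O:1][N:8](C)C`, O1 links N8 to C6, now a saturated methylene carbon. N8 is formally neutral. C9 is now an alkene carbon bearing a hydrogen and the methoxymethyl group, and that group stands trans to C6 across the new double bond.

Harmonic frequencies, geometries and energies all come from B3LYP-D3(BJ)/def2-SVP, gas phase; both barriers are heights above the reactant at its lowest located minimum; throughout this class one molecule passes through the saddle point. Vibrations keep half a quantum each even at absolute zero: the zero-point energy; its change on the way to the saddle point goes into the barrier. This step shows 10.1 kcal/mol as electronic barrier and 8.7 kcal/mol with zero-point energy, hence a correction of -1.4 kcal/mol. The class is counted over 91 steps: their median correction is -1.5 kcal/mol, and four in five of them fall between -1.9 kcal/mol and -0.9 kcal/mol; the step told here lies inside that range. Once 1.5 kcal/mol was taken off, the electronic barrier came within the margin, 0.6 kcal/mol, of the barrier with zero-point energy in at least four of five counted steps; estimate a further step likewise. Checked on this step itself: 8.6 kcal/mol from the rule, 8.7 kcal/mol from the calculation, a distance of 0.1 kcal/mol, inside the margin. On the same geometries the more reliable ωB97M-V/def2-TZVP gives this step an electronic barrier of 20.5 kcal/mol.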